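Notes to self on one step, forecast first and calculation second.

What the forecaster could see: the structures, the bonds that change, the level, the medium and what it was asked. What it could not see: any number from the calculation.

The step as drawn: `C[C@]1([N+](=O)[O-])C[C@H:8]2[CH:2]=[CH:4][C@@H:1]1[C:9](=O)[O:6]2>>O=[C:9]=[O:6].C[C@]1([N+](=O)[O-])C[CH:8]=[CH:2][CH:4]=[CH:1]1`.

The step drawn here, read from left to right, is a retro-Diels-Alder loss of carbon dioxide from the bicyclic adduct of a 2-pyrone and an alkene.

Reading the reactant by hand: there is a six-membered carbon ring made of C1, C4, C2, C8, a methylene carbon and a quaternary carbon. The quaternary carbon bears a methyl group and a nitro group, and it is bonded to C1. C2 and C4 share the ring's double bond. C1 and C8 are bridged by a two-atom unit, C9 and O6, and C9 also carries a carbonyl oxygen, so the bridge is a lactone.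

Two bonds break, C1-C9 and C8-O6, so the bridge leaves as carbon dioxide. O6-C9 rises to a double bond. In the ring, C1-C4 and C2-C8 each rise to a double bond, while C4-C2 drops to a single bond, which leaves a conjugated diene.

The forecaster judged the step strongly exothermic, since a stable linear small molecule and a conjugated ring would come out of a twisted bicycle. It expected an early transition state for that reason, with both breaking bonds stretched only moderately. The forecaster reasoned that the carbon-oxygen bond would be the weaker and more polarizable of the two. It argued that O6 could carry a partial negative charge as it rehybridised, so C8-O6 should be the longer bond at the transition state. The forecaster thought that electron withdrawal from the nitro-bearing neighbour would make C1 slightly reluctant, and that C1-C9 would stretch less. The forecaster expected this barrier to be accessible on heating, and it guessed one figure for the height. It guessed a length for each breaking bond as well.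

Now the calculation, starting with the carbon-carbon bond. The optimised structures have C1-C9 at 1.53 Å at the reactant end of the path and C1-C9 at 1.79 Å at the transition state. The forecast of 2.05 Å for C1-C9 turned out 0.26 Å too long.

For the carbon-oxygen bond the path has C8-O6 at 1.45 Å at the reactant end of the path and C8-O6 at 2.20 Å at the transition state. The forecast of 2.20 Å for C8-O6 turned out exactly right, which counts as a hit.

On to the energies. The setting, unless another is named: electronic energy, ωB97M-V/def2-TZVP//B3LYP-D3(BJ)/def2-SVP, the gas phase, with a barrier measured from the minimum at the reactant end of the path. The balance of the whole step is a reaction energy that comes to -5.0 kcal/mol in electronic energy between the minima at the two ends of the path at ωB97M-V/def2-TZVP//B3LYP-D3(BJ)/def2-SVP in the gas phase. For the climb, the calculation gives a 37.9 kcal/mol barrier in electronic energy above the minimum at the reactant end of the path at ωB97M-V/def2-TZVP//B3LYP-D3(BJ)/def2-SVP in the gas phase. The blind forecast of 30.0 kcal/mol for the barrier in electronic energy above the minimum at the reactant end of the path at ωB97M-V/def2-TZVP//B3LYP-D3(BJ)/def2-SVP in the gas phase turned out 7.9 kcal/mol too low.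

What remains is the look of the transition state. The charges are IAO charges and the bond orders are of Wiberg's kind, in the IAO basis, at B3LYP-D3(BJ)/def2-SVP. The two breaking bonds stand as C1-C9 with a bond order of 0.59 at the transition state and C8-O6 with a bond order of 0.26. The ring bonds show C1-C4 with a bond order of 1.24, C2-C8 with a bond order of 1.42 and C4-C2 with a bond order of 1.47. Inside the leaving unit the calculation has O6-C9 with a bond order of 1.51.

Now the progress of the two breaking bonds: C1-C9 has covered 36% of the way to its product bond order, and C8-O6 has covered 71% of the way to its product bond order. The pair shares a synchronicity of 0.68 at the transition state. Along the path the bonds change in one stage, and along the path C8-O6 changes before C1-C9. On average the two breaking bonds stand at 54% of their change in bond order at the transition state. The blind forecast that the transition state would be early does not hold: this is a central transition state.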